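Let us draw `C=[C:7]([NH2:5])[C:2](=C)[C:9](=O)O` on the board and read off what sits where. C2 carries a terminal methylene group and the carboxylic acid carbon C9. Its neighbour C7 carries a terminal methylene group of its own and the amino nitrogen N5. The acid group and the amino group therefore stand on adjacent carbons of a branched diene, joined through C2-C7.

Now we write the products next to it: `NC(=O)O` and `C=C=C=C`. With labels the whole step is `C=[C:2]([C:9](=O)O)[C:7](=C)[NH2:5]>>O=[C:9](O)[NH2:5].C=[C:2]=[C:7]=C`. The nitrogen has left its carbon and ends up on the acid carbon. One bond forms, C9-N5. Two bonds break, C9-C2 and C7-N5. In the drawn structures C2-C7 rises to a double bond, and with the two methylene ends kept we are left with a chain of four carbons and three cumulated double bonds. At the saddle point the reacting atoms C2, C9, N5 and C7 form a ring of four atoms.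

The saddle point and the minima on both sides of it were optimised at B3LYP-D3(BJ)/def2-SVP in the gas phase. Each of the other levels is a single point on those same structures.

What do we want to know? How high is the barrier for this exchange across four atoms? What does each of the other levels make of it? How large is the energy difference between the two ends of the path?

Before any energy goes on the board, we fix our convention: energies are given in electronic energy at B3LYP-D3(BJ)/def2-SVP in the gas phase, unless something else is named, and a barrier is counted from the minimum at the reactant end of the path.

For the climb itself we write that the barrier in electronic energy above the minimum at the reactant end of the path in the gas phase, always with the saddle point and the minima on both sides as optimised at B3LYP-D3(BJ)/def2-SVP, comes to 88.0 kcal/mol at B3LYP-D3(BJ)/def2-SVP, 87.9 kcal/mol at B3LYP/def2-SVP, 91.7 kcal/mol at M06-2X/def2-TZVP and 91.6 kcal/mol at ωB97M-V/def2-TZVP.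

Next we turn to the reaction energies, level by level. At the geometry's own level we have a 28.4 kcal/mol reaction energy in electronic energy between the minima at the two ends of the path at B3LYP-D3(BJ)/def2-SVP in the gas phase. Leaving out the dispersion term we find a 26.4 kcal/mol reaction energy in electronic energy between the minima at the two ends of the path at B3LYP/def2-SVP//B3LYP-D3(BJ)/def2-SVP in the gas phase. Then comes a 28.4 kcal/mol reaction energy in electronic energy between the minima at the two ends of the path at M06-2X/def2-TZVP//B3LYP-D3(BJ)/def2-SVP in the gas phase. The fourth entry in this column is a 30.8 kcal/mol reaction energy in electronic energy between the minima at the two ends of the path at ωB97M-V/def2-TZVP//B3LYP-D3(BJ)/def2-SVP in the gas phase.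

Now we come back to the barrier and write the shifts against the geometry's own level, in the same order. As for the dispersion term, at B3LYP-D3(BJ)/def2-SVP, in electronic energy, the D3(BJ) dispersion term moves the barrier, counted from the minimum at the reactant end of the path, by 0.2 kcal/mol, which counts as about the same. For the next level, set against B3LYP-D3(BJ)/def2-SVP, M06-2X/def2-TZVP//B3LYP-D3(BJ)/def2-SVP raises the barrier, counted from the minimum at the reactant end of the path, by 3.6 kcal/mol, both in electronic energy in the gas phase. And for the final one, set against B3LYP-D3(BJ)/def2-SVP, ωB97M-V/def2-TZVP//B3LYP-D3(BJ)/def2-SVP raises the barrier, counted from the minimum at the reactant end of the path, by 3.5 kcal/mol, both in electronic energy in the gas phase.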